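`CCC[C:6]1=[CH:9][CH2:11][C:3](C)=[CH:7][CH2:4]1`

Which bonds change, and between which atoms, when the molecule on the left of this reaction gives up dihydrogen?

A propyl group sits on C6 and a methyl group on C3 of the ring in `CCC[C:6]1=[CH:9][CH2:11][C:3](C)=[CH:7][CH2:4]1>>CCC[c:6]1[cH:9][cH:11][c:3](C)[cH:7][cH:4]1.[H][H]`. As drawn, from left to right, this step is a loss of dihydrogen from a cyclohexa-1,4-diene to an arene.

The reactant is a neutral hydrocarbon: it holds carbon and hydrogen alone and bears no formal charge. Its six-membered ring reads C6, C9, C11, C3, C7, C4 and back to C6, which places C3 and C6 across the ring from each other. The ring holds two double bonds, C9-C6 and C7-C3. The propyl group stands on one end of the first of these and the methyl group on one end of the second, while C9 and C7, the other two ends, carry one hydrogen each. Two methylene carbons, C11 and C4, separate the double bonds. C11 has C9 and C3 as neighbours, and it therefore stands next to the carbon with the methyl group. C4 has C7 and C6 as neighbours, and it stands next to the carbon with the propyl group. Each methylene carbon bears two hydrogens, and H11 on C11 and H4 on C4 are the two that leave. These two hydrogens start on different carbons, three ring bonds apart in either direction.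

Two bonds break, H11-C11 and C4-H4, and one forms, H11-H4. C11-C9, C11-C3, C6-C4 and C4-C7, all single as drawn in the reactant, gain double-bond character. The two drawn double bonds, C9-C6 and C7-C3, drop in order. New in `CCC[c:6]1[cH:9][cH:11][c:3](C)[cH:7][cH:4]1` is the arene ring, where C11 and C4 each keep their second hydrogen, and beside it stands `[H][H]`.

Both barriers count from the reactant at its lowest located minimum, at B3LYP-D3(BJ)/def2-SVP, with geometries and harmonic frequencies of that level, as an ideal gas at 298.15 K and 1 atm; in this class one molecule passes through the saddle point. A Gibbs free energy of activation adds to the electronic barrier the changes in zero-point energy, thermal enthalpy and, times minus the temperature, entropy. 46.5 kcal/mol in electronic energy, 42.5 kcal/mol in free energy: a correction of -4.0 kcal/mol. 74 reactions of the class are counted: their median correction is -4.0 kcal/mol, and four of five run from -4.3 kcal/mol to -3.5 kcal/mol; here it lies inside that range. For a further reaction of the class: its electronic barrier less 4.0 kcal/mol, margin 0.5 kcal/mol: enough in at least four of five counted reactions. 46.5 kcal/mol less 4.0 kcal/mol leaves 42.5 kcal/mol; computed: 42.5 kcal/mol; the gap, 0.0 kcal/mol, lies inside the margin.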